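`C[N+:5]([CH-:1][C:8](C(F)F)=[CH2:2])=[CH2:7]>>C[N:5]1[CH:1]=[C:8](C(F)F)[CH2:2][CH2:7]1`

`CC(C)(C)O[C:8](=[CH2:2])[CH-:1][N+:5](C)=[CH2:7]>>CC(C)(C)O[C:8]1=[CH:1][N:5](C)[CH2:7][CH2:2]1`

The two reactions shown share their class: either one, taken from left to right as drawn, is a 1,5-electrocyclisation of a C-vinyl azomethine ylide.

Same in the difluoromethyl member and the tert-butoxy member: an open chain of five labelled atoms, C7, N5, C1, C8, C2, with a methyl group on N5. On the left-hand side of each, C7 is a methylene end doubly bonded to N5, and N5 bears a positive formal charge. C1 bears one hydrogen and a negative formal charge, and it is singly bonded to N5 and to C8. C8 is doubly bonded to C2, the other methylene end.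

The right-hand side is a neutral five-membered ring. C7-C2 forms, and this new bond closes the ring. C1-C8 rises to a double bond. N5-C7 drops to a single bond, and C8-C2 drops to a single bond. Both formal charges are gone.

The one changed group stands on C8: a difluoromethyl group, bonded through its carbon, in the difluoromethyl member, and a tert-butoxy group, bonded through its oxygen, in the tert-butoxy member. On both sides it is directly on an atom whose bonds change: C8 is an end of C1-C8 and of C8-C2. C2, an end of the new bond, is next to C8, and C7 is further off.

Structures are not part of the comparison: reactants and products are those of B3LYP-D3(BJ)/def2-SVP, and so are the harmonic frequencies; both reaction energies are defined alike: the difference between the reactant and the product, each at its lowest located minimum, with the left-hand side subtracted; a difference of 1.0 kcal/mol or less is too close to call; above that, the lower reaction energy is the more negative or less positive one; the level B3LYP-D3(BJ)/def2-SVP and the gas phase are common to the four reaction energies; in the free energies the temperature is 298.15 K and each molecule is an ideal gas at 1 atm.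

The reaction energies in electronic energy are -39.9 kcal/mol (the difluoromethyl member) and -35.6 kcal/mol (the tert-butoxy member); the two differ by 4.3 kcal/mol, with the difluoromethyl member the lower.

In free energy the difluoromethyl member shows a reaction energy of -36.9 kcal/mol, the tert-butoxy member one of -32.8 kcal/mol: a difference of 4.1 kcal/mol, and the difluoromethyl member lies lower.

On paper, the tert-butoxy member's reaction forwards and the difluoromethyl member's backwards add up to an exchange, whose energy is the tert-butoxy member's reaction energy less the difluoromethyl member's.

Between electronic energy and free energy the shifts in reaction energy are +3.0 kcal/mol for the difluoromethyl member, +2.8 kcal/mol for the tert-butoxy member; the difference reads +4.3 kcal/mol in electronic energy and +4.1 kcal/mol in free energy and so changes by 0.2 kcal/mol.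

For this class the count runs over 154 pairs, which draw on 112 reactions: signs aside, the median is 2.7 kcal/mol for a reaction energy's shift and 0.3 kcal/mol for a difference's change, and 0.8 kcal/mol bounds the change in eight pairs out of ten; a lower member is named in electronic energy in 132 pairs; in free energy that member stays lower in 125, gives way in none, and the call is too close in 7; this pair was itself counted for the class.

Looking ahead to the next pair of this class, carry the difference in electronic energy over unchanged; eight times out of ten the difference in free energy lies within 0.8 kcal/mol of that; the ranking is kept in 125 of 132 ranked pairs; single reaction energies are shifted at least twice as much, 2.7 kcal/mol against 0.3 kcal/mol in the median; the 0.8 kcal/mol reflects how the differences scatter, not how accurate the harmonic treatment is.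

This pair's own difference changes by 0.2 kcal/mol between the two settings, within the rule's 0.8 kcal/mol; in electronic energy as in free energy, the lower reaction energy belongs to the difluoromethyl member.

How often such an estimate holds was counted on some computed cases of the class; for further cases it may hold less often.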